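Exam question: for the step `FC(F)(F)[C:9]([CH:5]=[CH2:7])=[CH2:8].c1coc(C[CH:3]=[O:2])c1>>FC(F)(F)[C:9]1=[CH:5][CH2:7][C@H:3](Cc2ccco2)[O:2][CH2:8]1`, what barrier and what reaction energy does each level of theory give when the structures come from the level of the optimisation and the other levels are single points on them, and how far does each barrier lie from the value at the level of the geometry?

The ring of atoms in which the bonds change runs from C3 to O2, C8, C9, C5, C7 and back to C3; these six reacting atoms form that ring at the saddle point, and the transition state is endo. The step drawn here, read from left to right, is a hetero-Diels-Alder reaction of a diene with a heterodienophile. In `[CH2:7]=[CH:5][C:9](=[CH2:8])C(F)(F)F` the double bonds are C7-C5 and C9-C8, and the trifluoromethyl group stands on C9. In `[O:2]=[CH:3]Cc1ccco1` the double bond is C3-O2, and C3 carries a methylene link to the furan ring. Two bonds form, C7-C3 and C8-O2. C5-C9 rises to a double bond, C7-C5 drops to a single bond, C9-C8 drops to a single bond and C3-O2 drops to a single bond. The product `FC(F)(F)[C:9]1=[CH:5][CH2:7][C@H:3](Cc2ccco2)[O:2][CH2:8]1` is a six-membered ring that contains O2.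

The saddle point and the minima on both sides were optimised at B3LYP-D3(BJ)/def2-SVP, and every other level here is a single point on those structures. How high does the saddle point stand at each level? What does each level give for the product side? How far does each barrier lie from the one at the level of the geometry?

Unless the sentence names something else, read every energy as electronic energy at B3LYP-D3(BJ)/def2-SVP in the gas phase and every barrier as measured from the separated molecules. The level of the geometry yields a barrier that comes to 15.1 kcal/mol above the separated molecules, in electronic energy at B3LYP-D3(BJ)/def2-SVP in the gas phase. The first single point returns a barrier that comes to 23.5 kcal/mol above the separated molecules, in electronic energy at B3LYP/6-31G(d)//B3LYP-D3(BJ)/def2-SVP in the gas phase. The second single point, on the same structures, gives a barrier that comes to 19.1 kcal/mol above the separated molecules, in electronic energy at B3LYP-D3(BJ)/def2-TZVP//B3LYP-D3(BJ)/def2-SVP in the gas phase. Three further levels share the basis set of that second single point. The first of these three gives a barrier that comes to 15.9 kcal/mol above the separated molecules, in electronic energy at PBE0-D3(BJ)/def2-TZVP//B3LYP-D3(BJ)/def2-SVP in the gas phase. The next one returns a barrier that comes to 21.1 kcal/mol above the separated molecules, in electronic energy at M06-2X/def2-TZVP//B3LYP-D3(BJ)/def2-SVP in the gas phase. The last of them yields a barrier that comes to 20.7 kcal/mol above the separated molecules, in electronic energy at ωB97M-V/def2-TZVP//B3LYP-D3(BJ)/def2-SVP in the gas phase.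

Now the product side, with the levels in the same order. The level of the geometry yields a reaction energy that comes to -31.1 kcal/mol between the separate, relaxed molecules of the two sides, in electronic energy at B3LYP-D3(BJ)/def2-SVP in the gas phase. The first single point returns a reaction energy that comes to -25.4 kcal/mol between the separate, relaxed molecules of the two sides, in electronic energy at B3LYP/6-31G(d)//B3LYP-D3(BJ)/def2-SVP in the gas phase. The second gives a reaction energy that comes to -25.1 kcal/mol between the separate, relaxed molecules of the two sides, in electronic energy at B3LYP-D3(BJ)/def2-TZVP//B3LYP-D3(BJ)/def2-SVP in the gas phase. Of the three further levels, the first gives a reaction energy that comes to -35.4 kcal/mol between the separate, relaxed molecules of the two sides, in electronic energy at PBE0-D3(BJ)/def2-TZVP//B3LYP-D3(BJ)/def2-SVP in the gas phase. The next one returns a reaction energy that comes to -32.1 kcal/mol between the separate, relaxed molecules of the two sides, in electronic energy at M06-2X/def2-TZVP//B3LYP-D3(BJ)/def2-SVP in the gas phase. The last of them yields a reaction energy that comes to -32.1 kcal/mol between the separate, relaxed molecules of the two sides, in electronic energy at ωB97M-V/def2-TZVP//B3LYP-D3(BJ)/def2-SVP in the gas phase.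

That leaves the distance of each barrier from the value at the level of the geometry, again in the same order. From B3LYP-D3(BJ)/def2-SVP to B3LYP/6-31G(d)//B3LYP-D3(BJ)/def2-SVP the barrier, counted from the separated molecules, rises by 8.4 kcal/mol; both barriers are in electronic energy in the gas phase. Next, from B3LYP-D3(BJ)/def2-SVP to B3LYP-D3(BJ)/def2-TZVP//B3LYP-D3(BJ)/def2-SVP the barrier, counted from the separated molecules, rises by 4.0 kcal/mol; both barriers are in electronic energy in the gas phase. Turning to the three further levels, from B3LYP-D3(BJ)/def2-SVP to PBE0-D3(BJ)/def2-TZVP//B3LYP-D3(BJ)/def2-SVP the barrier, counted from the separated molecules, moves by 0.8 kcal/mol: the two values count as about the same; both barriers are in electronic energy in the gas phase. Then, from B3LYP-D3(BJ)/def2-SVP to M06-2X/def2-TZVP//B3LYP-D3(BJ)/def2-SVP the barrier, counted from the separated molecules, rises by 6.0 kcal/mol; both barriers are in electronic energy in the gas phase. Finally, from B3LYP-D3(BJ)/def2-SVP to ωB97M-V/def2-TZVP//B3LYP-D3(BJ)/def2-SVP the barrier, counted from the separated molecules, rises by 5.6 kcal/mol; both barriers are in electronic energy in the gas phase.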